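A: In `N#Cc1ccc(-[n:8]2[n:3][c:7](-c3ccccc3)[o:5][c:6]2=O)cc1>>N#Cc1ccc([N-:8][N+:3]#[C:7]c2ccccc2)cc1.O=[C:6]=[O:5]` the bonds to name are C7-O5 and N8-C6, and both break. The step drawn here, read from left to right, is a loss of carbon dioxide from a 1,3,4-oxadiazol-2(3H)-one to a nitrile imine.

B: What is left of the ring on the right-hand side?

A: The reactant carries a five-membered ring. On the right, N8 bears the ring with the cyano group and a negative charge, N3 bears a positive charge, and C7 bears the phenyl group. C7-N3 is drawn as a triple bond there, and C6-O5 as a double bond in the carbon dioxide.

B: Where were the structures optimised?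

A: The saddle point and the minima on both sides were optimised at B3LYP-D3(BJ)/def2-SVP. Every other level in this comparison is a single point on those geometries.

B: How high is the saddle point, then, how much energy lies between the two sides, and how far do those numbers differ from level to level?

A: Barriers are counted from the reactant at its lowest located minimum; unless something else is named they are given in electronic energy, in the gas phase, at B3LYP-D3(BJ)/def2-SVP. For this step the calculation has a barrier in electronic energy above the reactant at its lowest located minimum at B3LYP-D3(BJ)/def2-SVP in the gas phase that comes to 52.5 kcal/mol. Beside it stands a reaction energy of 42.1 kcal/mol in electronic energy between the separate, relaxed molecules of the two sides at B3LYP-D3(BJ)/def2-SVP in the gas phase.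

B: With the same basis set, what does B3LYP/def2-SVP give?

A: On those geometries the step has a barrier in electronic energy above the reactant at its lowest located minimum at B3LYP/def2-SVP//B3LYP-D3(BJ)/def2-SVP in the gas phase that comes to 52.4 kcal/mol. With it comes a reaction energy of 36.8 kcal/mol in electronic energy between the separate, relaxed molecules of the two sides at B3LYP/def2-SVP//B3LYP-D3(BJ)/def2-SVP in the gas phase. Going from B3LYP-D3(BJ)/def2-SVP to B3LYP/def2-SVP//B3LYP-D3(BJ)/def2-SVP, in electronic energy in the gas phase, moves the barrier, counted from the reactant at its lowest located minimum, by 0.2 kcal/mol, which counts as about the same.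

B: And B3LYP/6-31G(d)?

A: Here the calculation arrives at a barrier in electronic energy above the reactant at its lowest located minimum at B3LYP/6-31G(d)//B3LYP-D3(BJ)/def2-SVP in the gas phase that comes to 52.9 kcal/mol. The two sides differ by a reaction energy of 37.9 kcal/mol in electronic energy between the separate, relaxed molecules of the two sides at B3LYP/6-31G(d)//B3LYP-D3(BJ)/def2-SVP in the gas phase. Going from B3LYP-D3(BJ)/def2-SVP to B3LYP/6-31G(d)//B3LYP-D3(BJ)/def2-SVP, in electronic energy in the gas phase, moves the barrier, counted from the reactant at its lowest located minimum, by 0.4 kcal/mol, which counts as about the same.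

B: With that basis set, what does M06-2X/6-31G(d) give?

A: On the same geometries the step shows a barrier in electronic energy above the reactant at its lowest located minimum at M06-2X/6-31G(d)//B3LYP-D3(BJ)/def2-SVP in the gas phase that comes to 61.6 kcal/mol. Beside that stands a reaction energy of 50.1 kcal/mol in electronic energy between the separate, relaxed molecules of the two sides at M06-2X/6-31G(d)//B3LYP-D3(BJ)/def2-SVP in the gas phase. Going from B3LYP-D3(BJ)/def2-SVP to M06-2X/6-31G(d)//B3LYP-D3(BJ)/def2-SVP, in electronic energy in the gas phase, raises the barrier, counted from the reactant at its lowest located minimum, by 9.0 kcal/mol.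

B: Two remain, one basis set after the other. What does ωB97X-D/6-311+G(d,p) give?

A: For the saddle point there is a barrier in electronic energy above the reactant at its lowest located minimum at ωB97X-D/6-311+G(d,p)//B3LYP-D3(BJ)/def2-SVP in the gas phase that comes to 56.7 kcal/mol. With it comes a reaction energy of 42.3 kcal/mol in electronic energy between the separate, relaxed molecules of the two sides at ωB97X-D/6-311+G(d,p)//B3LYP-D3(BJ)/def2-SVP in the gas phase. Going from B3LYP-D3(BJ)/def2-SVP to ωB97X-D/6-311+G(d,p)//B3LYP-D3(BJ)/def2-SVP, in electronic energy in the gas phase, raises the barrier, counted from the reactant at its lowest located minimum, by 4.1 kcal/mol.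

B: And ωB97X-D/def2-TZVP?

A: On those geometries the step comes out with a barrier in electronic energy above the reactant at its lowest located minimum at ωB97X-D/def2-TZVP//B3LYP-D3(BJ)/def2-SVP in the gas phase that comes to 58.2 kcal/mol. The two sides differ by a reaction energy of 41.6 kcal/mol in electronic energy between the separate, relaxed molecules of the two sides at ωB97X-D/def2-TZVP//B3LYP-D3(BJ)/def2-SVP in the gas phase. Going from B3LYP-D3(BJ)/def2-SVP to ωB97X-D/def2-TZVP//B3LYP-D3(BJ)/def2-SVP, in electronic energy in the gas phase, raises the barrier, counted from the reactant at its lowest located minimum, by 5.7 kcal/mol.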